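The forecaster thought at once that these two molecules would be a poor match. Here is the step as drawn: `CC(=O)/[CH:5]=[CH:7]/[CH:3]=[CH2:6].Clc1ccccc1[CH:8]=[O:4]>>CC(=O)[C@@H:5]1[CH:7]=[CH:3][CH2:6][O:4][C@@H:8]1c1ccccc1Cl`. What can you read off the drawing? On the left stands a chain with an acetyl group on C5, with double bonds C5-C7 and C3-C6 joined by the single bond C7-C3. Beside it stands an aldehyde, with C8 doubly bonded to O4 and attached to a benzene ring that has a chlorine in the ortho position. Two bonds form, C5-C8 and C6-O4, and a six-membered ring closes. C7-C3 rises to a double bond, while C5-C7, C3-C6 and C8-O4 each drop to a single bond.

The step drawn here, read from left to right, is a hetero-Diels-Alder reaction of a diene with a heterodienophile. Partner A is `[CH2:6]=[CH:3]/[CH:7]=[CH:5]/C(C)=O`, which bears C3, C5, C6 and C7, and partner B is `[O:4]=[CH:8]c1ccccc1Cl`, which bears O4 and C8.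

So how do you get from a drawing to a barrier? The forecaster reasoned that the acetyl group and the chlorinated aryl ring would leave both partners electron-poor. It concluded that such a pairing would lack a strong donor-acceptor match, and that this should keep the barrier up.

Where should the new bonds stand at the transition state? The forecaster reasoned that C6 would be the electrophilic end of the diene and that O4 would be the nucleophilic atom of the aldehyde. It concluded that the C6-O4 contact should be short at the transition state and that the C5-C8 contact should still be long. It expected the ortho chlorine to lengthen the C5-C8 contact further and to add to the barrier.

And the transition state as a whole? The forecaster reasoned that the C6-O4 bond would be close to formed while the C5-C8 bond had hardly begun, so the overall geometry should sit midway between reactants and product. It concluded that the transition state would be central.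

Now you can turn to the calculation. The search ends at a saddle point with a single imaginary frequency of 554i cm-1. Take the first of the two new bonds. The optimised structure has C5-C8 at 2.26 Å at the transition state. The forecast of 2.55 Å for C5-C8 was 0.29 Å too long.

Turn to the other new bond. Here the optimised structure has C6-O4 at 1.82 Å. The forecast of 1.95 Å for C6-O4 was 0.13 Å too long, which counts as a hit.

What are those contacts heading for? The path finishes with C5-C8 at 1.57 Å at the product end of the path and C6-O4 at 1.43 Å.

How far have the bonds come at the saddle point? To answer that you need a definition: by bond order is meant the Wiberg bond order in the IAO basis, by charge the IAO charge, at B3LYP-D3(BJ)/def2-SVP. The new bonds show a C5-C8 bond order of 0.34 at the transition state and a C6-O4 bond order of 0.50. Along the diene chain you find a C7-C3 bond order of 1.49, a C5-C7 bond order of 1.36 and a C3-C6 bond order of 1.33. In the aldehyde unit the figure is a C8-O4 bond order of 1.38. Put on a common scale, C5-C8 has made 37% of its change in bond order, and C6-O4 has made 53% of its change in bond order. The two forming bonds have made 45% of their change in bond order on average, and the structure has a synchronicity of 0.83 at the transition state. The blind forecast that the transition state would be central holds: the saddle point is central. Along the path the bonds change in one stage.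

What about the energies? From here on, energies are given in electronic energy with zero-point energy at ωB97M-V/def2-TZVP//B3LYP-D3(BJ)/def2-SVP in the gas phase and a barrier is counted from the separated molecules, unless something else is named. Reaching the saddle-point geometry has its price: the electronic distortion energy of partner A at B3LYP-D3(BJ)/def2-SVP in the gas phase, 28.4 kcal/mol, is larger than that of partner B, 9.8 kcal/mol. Against that price stands an electronic interaction energy of -21.8 kcal/mol between the two distorted partners at the transition state at B3LYP-D3(BJ)/def2-SVP in the gas phase.

What does the whole step give? The calculation arrives at a -18.1 kcal/mol reaction energy in electronic energy with zero-point energy between the separate, relaxed molecules of the two sides at ωB97M-V/def2-TZVP//B3LYP-D3(BJ)/def2-SVP in the gas phase.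

How high is the climb on the way there? One figure is a 16.3 kcal/mol barrier in electronic energy above the separated molecules at B3LYP-D3(BJ)/def2-SVP in the gas phase. The other figure is a 24.0 kcal/mol barrier in electronic energy with zero-point energy above the separated molecules at ωB97M-V/def2-TZVP//B3LYP-D3(BJ)/def2-SVP in the gas phase. The blind forecast of 27.0 kcal/mol for the barrier in electronic energy with zero-point energy above the separated molecules at ωB97M-V/def2-TZVP//B3LYP-D3(BJ)/def2-SVP in the gas phase was 3.0 kcal/mol too high.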